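`[H]/N=[CH:9]\C.N=[C:1]=[C:4]=[CH2:5]>>[H]/N=[C:1]1/[CH:4](/[C:9](C)=N/[H])[CH2:5]1`

As drawn, an imine of acetaldehyde meets a cumulated chain that runs from a methylene end through two carbons to an imine nitrogen. Three bonds form, C5-C1, H9-C4 and C9-C4, and C9-H9 breaks. The product is a three-membered carbon ring that carries one imine group in the ring and one on a side chain.

Partner A is `[CH2:5]=[C:4]=[C:1]=N`, which bears C1, C4 and C5, and partner B is `[H]/N=[CH:9]\C`, which bears H9 and C9. In the calculation, where the path begins, the two partners lie side by side in one complex.

Reactant end of the path, transition state, product end: in that order, the named atoms' IAO charges, at B3LYP-D3(BJ)/def2-SVP, in e: C5 -0.23, -0.31, -0.31; C4 -0.13, -0.09, -0.18; H9 0.13, 0.14, 0.14; C9 0.07, 0.11, 0.20; C1 0.15, 0.26, 0.20.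

C1 is the cumulene carbon that bears the terminal nitrogen, with C4 as its other neighbour. The calculation finds that the largest shift toward positive charge among the named atoms on the way to the transition state is C1's: 0.11 e.

C1, C4 and C5 are the whole carbon chain of partner A. Counted over the molecule, partner A as a whole bears a net charge of +0.11 e at the transition state: it has given up that much negative charge to the other partner.

Again reactant end, transition state, product end of the path: the Wiberg orders (IAO basis, at B3LYP-D3(BJ)/def2-SVP) of the bonds that change: C5-C1 0.03, 0.35, 1.00; H9-C4 0.00, 0.27, 0.93; C9-C4 0.00, 0.87, 0.99; C9-H9 0.92, 0.48, 0.00; C5-C4 1.87, 1.25, 0.93; C1-C4 1.89, 1.31, 0.94.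

C9 is the imine carbon of partner B, and it carries the methyl group and H9. C4 is the middle carbon of the cumulene, which receives both C9 and H9. By the computed orders, among the bonds that form or break the one furthest along at the transition state is C9-C4, which forms, at 88% of its change in bond order; the one least far along is H9-C4, which forms, at 29%.

H9-C4 makes up 56% of the stretching of the four forming and breaking bonds in the transition state's imaginary mode (1000i cm-1): the largest share.

Reactant end of the path, transition state, product end: in that order, the sum of the Wiberg orders of the changing bonds that end at one atom: C1 (C5-C1 and C1-C4): 1.92, 1.66, 1.94, the transition state's the lowest of the three.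

For the step that closes the ring at C1, C4 and C5, the result is a 61.8 kcal/mol barrier in electronic energy above the separated molecules at ωB97M-V/def2-TZVP//B3LYP-D3(BJ)/def2-SVP in the gas phase.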